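In the reactant `C[N:5]([C:1]#[C:4]O)[CH3:6]` the nitrogen N5 carries two methyl groups, one of which is C6, and is bonded to the alkyne carbon C1. C1 is joined by a triple bond to C4, and C4 bears the hydroxyl group. In the product `[H]/[O+]=[C-:4]/[C:1](=[N:5]\C)[CH3:6]` the methyl carbon C6 sits on C1, N5 keeps one methyl group, and the drawing puts a negative formal charge on C4 and a positive one on the oxygen.

Which bonds must change to get from one drawing to the other? C6-N5 breaks and C6-C1 forms. N5-C1 rises to a double bond, as does the bond from C4 to the oxygen, and C1-C4 drops to a single bond. C6, N5 and C1 make up a three-membered ring at the transition state, and C4 lies outside it.

What would one expect from the structures alone? The forecaster reasoned that a neutral alkyne would be turned into a charge-separated species, so the transition state should lie late. The forecaster argued that a saturated carbon could bridge two centres only weakly. It reasoned that nitrogen would grip its methyl group tightly and that C1 would accept poorly until the lone pair had begun to move, so C6-N5 was expected to change before C6-C1. The forecaster pictured one passage in a single stage, and it thought that no intermediate would appear. The forecaster concluded that the weak bridging should make the migration costly in energy.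

Two conventions are needed for what comes next. On the energies: unless something else is named, an energy here is an electronic energy at B3LYP-D3(BJ)/def2-SVP in the gas phase, and a barrier is counted from the minimum at the reactant end of the path. On the bonds: bond orders are Wiberg bond orders in the IAO basis.

Where do the migrating methyl carbon and its two partners stand near the start of the stretch? In the calculation, 4% into the stretch of the path in which the bonds change, the electronic energy at B3LYP-D3(BJ)/def2-SVP in the gas phase stands at 38.1 kcal/mol above the minimum at the reactant end of the path; C6-C1 is 2.08 Å long (bond order 0.05), C6-N5 is 1.57 Å long (0.92).

How high is the top of the path? The calculation gives a 74.5 kcal/mol barrier in electronic energy above the minimum at the reactant end of the path at B3LYP-D3(BJ)/def2-SVP in the gas phase. A single-point energy on the same geometry yields a 74.6 kcal/mol barrier in electronic energy above the minimum at the reactant end of the path at ωB97M-V/def2-TZVP//B3LYP-D3(BJ)/def2-SVP in the gas phase. Set against that, the blind forecast of 56.0 kcal/mol for the barrier in electronic energy above the minimum at the reactant end of the path at B3LYP-D3(BJ)/def2-SVP in the gas phase lies 18.5 kcal/mol under the calculated value.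

Where along the stretch does this top lie? By the computed path, the transition state comes at 49% of the stretch of the path in which the bonds change. The blind forecast that the transition state would be late does not hold: judged by how far the bond changes have come, the transition state is central.

What does the three-membered ring look like beyond the top, on the way to the product end? Here the same two bonds to C6 are the ones to watch: 74% into the stretch of the path in which the bonds change, the electronic energy at B3LYP-D3(BJ)/def2-SVP in the gas phase stands at 63.3 kcal/mol above the minimum at the reactant end of the path; C6-C1 is 1.60 Å long (bond order 0.84), C6-N5 is 2.09 Å long (0.14).

Is there any pause on the way? Regarding the shape of the path, the blind forecast that the path would run in one stage holds: along the path the bonds change in one stage.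

What remains is the sequence of the two bonds to C6. For the new bond, C6-C1 is half changed at 48% of the stretch of the path in which the bonds change, and for the old one, C6-N5 is half changed at 47% of that stretch. Turning to the sequence itself: the blind forecast that C6-N5 would change before C6-C1 along the path stays open: the calculation does not settle it.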